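Look at what the forecaster had in front of it: the structures, the bonds that change, the level, the medium and the question asked, and not one number from the calculation. You start from the same view, so take the drawing first. Here is the step: `COC(=O)C[N+:4](=[CH2:7])[O-:3].C[C:5](C(F)(F)F)=[CH2:2]>>COC(=O)C[N:4]1[CH2:7][C@:5](C)(C(F)(F)F)[CH2:2][O:3]1`. As drawn, from left to right, this step is a 1,3-dipolar cycloaddition of a nitrone to an alkene. Partner A is `[CH2:7]=[N+:4]([O-:3])CC(=O)OC`, which bears O3, N4 and C7, and partner B is `[CH2:2]=[C:5](C)C(F)(F)F`, which bears C2 and C5.

What can you read off the drawing? C5 carries a methyl group and a trifluoromethyl group, and C2 is a terminal methylene. Two new bonds have to form, C7-C5 and O3-C2, and they close a ring of five atoms in which N4 and O3 stay joined.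

What would somebody make of that with no computer at hand? The forecaster reasoned that the trifluoromethyl group would help the orbital match. It reasoned that the substitution at C5 would counteract that help, and it judged the barrier above the complex of the partners from this balance. The forecaster reasoned that C7 would have to reach a carbon on its way to becoming quaternary, and that C7-C5 would be the longer forming bond. O3-C2 should be the shorter one, since it would form at the open methylene. The forecaster expected both bonds to be still long at the transition state. It concluded that the transition state would be central.

Now take the questions one at a time. How long are the forming bonds? The optimised structure has C7-C5 measuring 2.22 Å at the transition state. The forecast of 2.35 Å for C7-C5 turned out 0.13 Å too long, which counts as a hit. Turn to the oxygen end, where you find O3-C2 measuring 2.06 Å. The forecast of 2.15 Å for O3-C2 turned out 0.09 Å too long, which counts as a hit. For scale, the ring of the product carries C7-C5 measuring 1.56 Å at the product end of the path and O3-C2 measuring 1.43 Å.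

Lengths are one measure, and you want a second one. For bond orders and charges, the bond orders are of Wiberg's kind, in the IAO basis and the charges are IAO charges, at B3LYP-D3(BJ)/def2-SVP. The new bonds carry a bond order of 0.35 for C7-C5 at the transition state and a bond order of 0.39 for O3-C2. The bonds already present in the partners show a bond order of 1.39 for C7-N4, a bond order of 1.48 for C5-C2 and a bond order of 1.20 for N4-O3. So how far has the step come? C7-C5 stands at 36% of its change in bond order, and O3-C2 stands at 39% of its change in bond order. The two forming bonds have made 38% of their change in bond order on average. The blind forecast that the transition state would be central does not hold: the transition state is early.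

What does the rest of the path look like? The path runs in one stage, and along the path O3-C2 and C7-C5 change together. At the transition state, O3-C2 and C7-C5 are about equally far along. As for charge, partner A has given up 0.05 e of charge at the transition state, and partner B has taken up 0.05 e of charge at the transition state.

That leaves the energy, and you need its terms of reference. Here, unless something else is named, an energy here is an electronic energy at ωB97M-V/def2-TZVP on geometries from B3LYP-D3(BJ)/def2-SVP in the gas phase and a barrier is counted from the complex of the two partners. The bill opens with 13.8 kcal/mol of electronic energy to distort partner A into its transition-state shape at B3LYP-D3(BJ)/def2-SVP in the gas phase. Then comes 11.3 kcal/mol of electronic energy to distort partner B into its transition-state shape at B3LYP-D3(BJ)/def2-SVP in the gas phase. Against these two costs stands an electronic interaction energy of -21.5 kcal/mol between the two distorted partners at the transition state at B3LYP-D3(BJ)/def2-SVP in the gas phase. The 13.8 kcal/mol of electronic energy to distort partner A, the 11.3 kcal/mol of electronic energy to distort partner B and the electronic interaction energy of -21.5 kcal/mol between them add up to the barrier of 3.6 kcal/mol in electronic energy above the separated molecules at B3LYP-D3(BJ)/def2-SVP in the gas phase.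

Where does the path end? The calculation arrives at a reaction energy of -32.0 kcal/mol at ωB97M-V/def2-TZVP//B3LYP-D3(BJ)/def2-SVP in the gas phase, in electronic energy, between the minima at the two ends of the path. And how high is the pass that you came to ask about? The answer is a 15.0 kcal/mol barrier at ωB97M-V/def2-TZVP//B3LYP-D3(BJ)/def2-SVP in the gas phase, in electronic energy, above the complex of the two partners. The blind forecast of 15.0 kcal/mol for the barrier in electronic energy above the complex of the two partners at ωB97M-V/def2-TZVP//B3LYP-D3(BJ)/def2-SVP in the gas phase turned out exactly right, which counts as a hit.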